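`CC[C:4](C)=[C:1]=O.FC(F)[CH:5]=[O:6]>>CC[C@@:4]1(C)[C:1](=O)[O:6][C@H:5]1C(F)F`

`CO[C:4](C)=[C:1]=O.FC(F)[CH:5]=[O:6]>>CO[C@@:4]1(C)[C:1](=O)[O:6][C@H:5]1C(F)F`

The pair shown is made of two reactions of a single class: from left to right as drawn, a [2+2] cycloaddition of a ketene with a carbonyl compound to a beta-lactone each time.

One group separates the two reactions: C4 carries an ethyl group in the ethyl member and a methoxy group in the methoxy member. The left-hand side of each reaction holds two molecules. One is a ketene, in which C4 is doubly bonded to C1 and C1 is doubly bonded to its oxygen, with a methyl group and the varied group as the remaining substituents on C4. The other is difluoroacetaldehyde, whose carbonyl carbon C5 is doubly bonded to O6 and bears a hydrogen and a difluoromethyl group. The right-hand side of each reaction holds one molecule, the beta-lactone, whose four-membered ring runs through C4, C1, O6 and C5 and closes back on C4. Two bonds are present on the right-hand side that are absent on the left: C4-C5 forms and C1-O6 forms. C4-C1 and C5-O6, each a double bond on the left-hand side, drop to single bonds. The varied group stands directly on C4, an atom whose bonds change, on both sides of the reaction: the ethyl group is attached through its methylene carbon, the methoxy group through its oxygen.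

The structures of reactants and products were optimised once, at B3LYP-D3(BJ)/def2-SVP, and both levels use them; a difference of 1.0 kcal/mol or less is too close to call; above that, the lower reaction energy is the more negative or less positive one; only the level changes; the reaction energies stay electronic and in the gas phase; for both members the reaction energy is taken between the separate, relaxed molecules of the two sides, right-hand side less left-hand side. At B3LYP-D3(BJ)/def2-SVP the ethyl member shows a reaction energy of -40.2 kcal/mol, the methoxy member one of -47.4 kcal/mol, so that the methoxy member lies 7.2 kcal/mol lower. The ethyl member has a reaction energy of -40.4 kcal/mol at ωB97M-V/def2-TZVP, the methoxy member one of -47.9 kcal/mol; the two differ by 7.5 kcal/mol, with the methoxy member the lower. The difference, the methoxy member's reaction energy less the ethyl member's, is itself a reaction energy: that of a formal exchange, the methoxy member's reaction run forwards and the ethyl member's run backwards. Between B3LYP-D3(BJ)/def2-SVP and ωB97M-V/def2-TZVP the shifts in reaction energy are -0.2 kcal/mol for the ethyl member, -0.5 kcal/mol for the methoxy member: the difference goes from -7.2 kcal/mol to -7.5 kcal/mol, a change of 0.3 kcal/mol. From 357 reactions of this class 461 pairs were formed and counted: a reaction energy shifts by 0.8 kcal/mol in the median, a difference by 0.4 kcal/mol (sizes only); eight in ten differences change by 0.9 kcal/mol at most; 393 pairs can be ranked at B3LYP-D3(BJ)/def2-SVP, and at ωB97M-V/def2-TZVP the ranking is unchanged in 382, reversed in none and lost, as too close, in 11; this pair was itself counted. For one more pair from the class, the difference at B3LYP-D3(BJ)/def2-SVP is kept as the estimate at ωB97M-V/def2-TZVP, with 0.9 kcal/mol either way covering eight cases out of ten; the lower member stays the lower in 382 of 393 pairs that can be ranked; single reaction energies are shifted at least twice as much, 0.8 kcal/mol against 0.4 kcal/mol in the median; the accuracy of either level is not what these counts test. The rule, applied to this pair, misses by 0.3 kcal/mol, within the 0.9 kcal/mol allowed; the methoxy member stays the lower member, at B3LYP-D3(BJ)/def2-SVP and at ωB97M-V/def2-TZVP.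

How often such an estimate holds was counted on some computed cases of the class; for further cases it may hold less often.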